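`[CH3:1][OH:3].FC(F)[C:5](C1CCCC1)=[O:8]>>[CH2:1]=[O:3].FC(F)[C@@H:5](C1CCCC1)[OH:8]`

`[CH3:1][OH:3].CC(=O)OC[C:5](C(F)F)=[O:8]>>[CH2:1]=[O:3].CC(=O)OC[C@@H:5](C(F)F)[OH:8]`

As drawn, from left to right, either reaction is an uncatalysed transfer of two hydrogens from an alcohol to a carbonyl group.

The single change between the two structures is the group on C5: the cyclopentyl member carries a cyclopentyl ring there, the acetoxymethyl member an acetoxymethyl group. That group is a methylene carbon bonded to C5 and to the single-bonded oxygen of an acetate ester. The cyclopentyl ring is a saturated ring of five carbons. In both members the changed group stands directly on C5, a reacting atom that gains a bond to hydrogen. The rest is common to both reactions. C5 also bears a difluoromethyl group and is double-bonded to O8. Each carbonyl partner is a ketone. The other partner is methanol, with C1 as its carbon, O3 as its oxygen, H1 on C1 and H3 on O3. H1-C5 forms and H3-O8 forms; H1-C1 breaks and O3-H3 breaks. C1-O3 rises to a double bond, and C5-O8 drops to a single bond. Methanol becomes formaldehyde in both reactions. The second product is a secondary alcohol, with C5 now holding the former H1, the hydroxyl oxygen O8, the difluoromethyl group and the changed group.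

The numbers compared are barriers at B3LYP-D3(BJ)/def2-SVP in the gas phase; two barriers that lie 1.0 kcal/mol or less apart count as too close to call; no structure is optimised anew for the other kind of energy: geometries and harmonic frequencies are those of B3LYP-D3(BJ)/def2-SVP; for either member a barrier is the height above the separated molecules; the free energies are for 298.15 K, each molecule taken as an ideal gas at 1 atm; from two separated molecules a barrier in free energy also counts the free motion that is lost when the two move as one at the saddle point, which the electronic energy leaves out. The barriers in electronic energy are 20.1 kcal/mol for the cyclopentyl member and 17.3 kcal/mol for the acetoxymethyl member; the gap is 2.8 kcal/mol, and the lower barrier is the acetoxymethyl member's. The cyclopentyl member comes to a barrier of 30.2 kcal/mol in free energy, the acetoxymethyl member to one of 27.9 kcal/mol; the acetoxymethyl member's is the lower by 2.3 kcal/mol. Going from electronic energy to free energy, the barrier of the cyclopentyl member moves by +10.1 kcal/mol, that of the acetoxymethyl member by +10.6 kcal/mol; the gap between the two, counted as the acetoxymethyl member's barrier less the cyclopentyl member's, changes from -2.8 kcal/mol to -2.3 kcal/mol, by 0.5 kcal/mol. With 250 pairs of 226 reactions of this class counted, a gap moves by 0.5 kcal/mol in the median where a barrier moves by 9.8 kcal/mol (sizes alone), and by 0.9 kcal/mol or less in eight pairs of ten; counted over the 136 pairs whose gap is called in electronic energy: the same order in free energy in 110, the other order in none, too close to call in 26; this pair is one of those counted. Where a further pair of the class comes in, the gap in electronic energy carries over to free energy as it is, within 0.9 kcal/mol in eight cases of ten; a barrier by itself moves by 9.8 kcal/mol in the median, at least twice as far as a gap (0.5 kcal/mol); these numbers are on the change of the kind of energy alone, not on how true the harmonic treatment is. For this pair the gap's move is 0.5 kcal/mol: within the 0.9 kcal/mol that covers eight cases of ten; the acetoxymethyl member has the lower barrier in electronic energy and in free energy alike: the order holds.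

How often such an estimate holds was counted on some computed cases of the class; for further cases it may hold less often.

B3LYP-D3(BJ)/def2-SVP puts the electronic barriers too low: on the same geometries ωB97M-V/def2-TZVP gives 29.8 kcal/mol for the cyclopentyl member and 27.9 kcal/mol for the acetoxymethyl member.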